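The question is this: for the step `[CH2:2]=[N+:9]=[N-:1].C[C:3]#[C:5]C1CCCC1>>C[C:3]1=[C:5](C2CCCC2)[CH2:2][N:9]=[N:1]1`, how long are the two new bonds at the transition state, what does that transition state look like, and how high is the barrier?

The forecaster could see the structures and the bonds that change, and it could see no number of the calculation. As drawn, from left to right, this step is a 1,3-dipolar cycloaddition of a diazo compound to an alkyne. Partner A is `[CH2:2]=[N+:9]=[N-:1]`, which bears N1, C2 and N9, and partner B is `C[C:3]#[C:5]C1CCCC1`, which bears C3 and C5.

The drawing can be read first. In partner A, C2 is a methylene carbon bonded to N9, and N9 is bonded to the terminal nitrogen N1. In partner B, C3 carries a methyl group and C5 carries a cyclopentyl ring, and these two carbons are joined by a triple bond. Two bonds form, C2-C5 and N1-C3, and a five-membered ring closes from C2, N9, N1, C3 and C5. In the drawn product, C2-N9 drops to a single bond, and the triple bond between C3 and C5 is drawn as the ring double bond.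

The forecaster reasoned that the two alkyl groups would leave the triple bond without electronic activation. It thought the reaction would then be controlled by the attack of the carbon end of partner A on the alkyne. The forecaster assumed that alkyl groups on both alkyne carbons would push the barrier up somewhat, and it reasoned that the small size of partner A would keep that cost in bounds. It judged C2 to be the more nucleophilic end of partner A, so it expected C2-C5 to be the shorter forming bond and N1-C3 the longer one. The forecaster pictured both distances as staying long, with the two partners largely intact. It concluded that the transition state would be early.

Now the calculation. In the calculation, the path runs in one stage. The optimised saddle point has C2-C5 measuring 2.25 Å at the transition state. The forecast of 2.22 Å for C2-C5 was 0.03 Å too short, which counts as a hit. The same structure has N1-C3 measuring 2.35 Å. The forecast of 2.45 Å for N1-C3 was 0.10 Å too long, which counts as a hit. For comparison, the product ring has C2-C5 measuring 1.49 Å at the product end of the path and N1-C3 measuring 1.43 Å.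

The next question is what the bonds themselves are doing. By bond order is meant the Wiberg bond order in the IAO basis, by charge the IAO charge, at B3LYP-D3(BJ)/def2-SVP. The two forming bonds show a bond order of 0.31 for C2-C5 at the transition state and a bond order of 0.24 for N1-C3. The bonds that the partners bring with them show a bond order of 1.32 for C2-N9, a bond order of 2.50 for C5-C3 and a bond order of 2.29 for N9-N1. Measured from end to end of the path, C2-C5 has made 30% of its change in bond order, and N1-C3 has made 22% of its change in bond order. On average the two forming bonds stand at 26% of their change in bond order, and the saddle point has a synchronicity of 0.85 at the transition state. On the position of the saddle point along the path, the blind forecast that the transition state would be early holds: the saddle point is early.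

Turning to charge, partner A has given up 0.07 e of charge at the transition state, and partner B has taken up 0.07 e of charge at the transition state. The frontier orbitals can be set side by side as well. Partner A has the HOMO of partner A at -6.1 eV at B3LYP-D3(BJ)/def2-SVP and the LUMO of partner A at -1.4 eV at B3LYP-D3(BJ)/def2-SVP. Partner B has the HOMO of partner B at -6.7 eV at B3LYP-D3(BJ)/def2-SVP and the LUMO of partner B at 1.0 eV at B3LYP-D3(BJ)/def2-SVP. The gap from the HOMO of partner A to the LUMO of partner B at B3LYP-D3(BJ)/def2-SVP, 7.2 eV, is larger than the gap from the HOMO of partner B to the LUMO of partner A at B3LYP-D3(BJ)/def2-SVP, 5.3 eV.

That leaves the energy. Unless something else is named, an energy here is an electronic energy with zero-point energy at ωB97M-V/def2-TZVP on geometries from B3LYP-D3(BJ)/def2-SVP in the gas phase and a barrier is counted from the complex of the two partners. The step as a whole comes with a -47.1 kcal/mol reaction energy between the minima at the two ends of the path, in electronic energy with zero-point energy at ωB97M-V/def2-TZVP//B3LYP-D3(BJ)/def2-SVP in the gas phase. For the climb to the transition state, the calculation gives a barrier that comes to 23.8 kcal/mol above the complex of the two partners, in electronic energy with zero-point energy at ωB97M-V/def2-TZVP//B3LYP-D3(BJ)/def2-SVP in the gas phase. The blind forecast of 17.0 kcal/mol for the barrier in electronic energy with zero-point energy above the complex of the two partners at ωB97M-V/def2-TZVP//B3LYP-D3(BJ)/def2-SVP in the gas phase was 6.8 kcal/mol too low.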